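`[CH:7]#[N+:6][NH-:8].CS[C:2]#[C:1]C`

C7-C2 and N8-C1 are the two bonds that have to be made in `[CH:7]#[N+:6][NH-:8].CS[C:2]#[C:1]C>>CS[c:2]1[cH:7][n:6][nH:8][c:1]1C`. As drawn, from left to right, this step is a 1,3-dipolar cycloaddition of a nitrile imine to an alkyne. Every atom of the two reactants reappears in the product. The nitrile imine `[CH:7]#[N+:6][NH-:8]` is a chain of three heavy atoms. C7 carries one hydrogen and a triple bond to N6; N6 carries the formal positive charge and a single bond to N8; N8 carries one hydrogen and the formal negative charge. The two ends of this chain, C7 and N8, are the atoms that take up the new bonds, and each bears hydrogen as its sole substituent. The alkyne `C[C:1]#[C:2]SC` has its triple bond between C2 and C1. C2 bears a methylthio group, attached through sulfur, and C1 bears a methyl group. The two alkyne carbons therefore differ in what they carry, and the reaction as drawn pairs them in one definite way: C7 bonds to the sulfur-bearing C2, and N8 bonds to the methyl-bearing C1.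

The product `CS[c:2]1[cH:7][n:6][nH:8][c:1]1C` is a pyrazole, a ring of five atoms running C7, C2, C1, N8, N6, with three carbons and two adjacent nitrogens. The methylthio group stays on C2 and the methyl group stays on C1, both outside the ring. C2 thus stands next to C7, which keeps its hydrogen, and C1 stands next to N8, which keeps its hydrogen as well. N6 carries no hydrogen, and the product carries no formal charge. No bond is drawn as broken in this step. C2-C1 and C7-N6, each drawn triple in the reactants, are drawn as ring bonds of the product. At the saddle point the reacting atoms C7, N6, N8, C1 and C2 form a ring of five atoms. The path followed from that saddle point runs to both ends, the reactants on one side and the product on the other.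

A bond's progress is the share made of its change in Wiberg bond order from end to end of the path; the energies, electronic, in the gas phase, at B3LYP-D3(BJ)/def2-SVP, count from the complex of the two partners. This step's barrier is 12.6 kcal/mol and its reaction energy -102.2 kcal/mol. The saddle point has C7-C2 at 2.34 Å (bond order 0.22) and N8-C1 at 2.39 Å (bond order 0.20). At the saddle point the two forming bonds have come 16% of their way on the mean; its class, 149 steps computed alike, has a median of 15%, with eight of ten from 13% to 17%: this step lies at the upper edge of that span, within a point of its end. Cut in two at their median reaction energy, -107.9 kcal/mol, these steps part so: the more downhill half has its saddle points at a median of 14%, the other half at 16%: 2 points apart, the more downhill half the less far along, but step by step the tie is weak (a correlation of +0.44 between reaction energy and progress; under +0.50): in this class the two halves do not part clearly; this step is of the less downhill half. Three classes, computed alike and ordered by their median reaction energies, each with that median and, behind it, the median of how far the bonds have come at its saddle points: this step's class, 149 steps: -107.9 kcal/mol, 15%; a transfer of two hydrogens from an amine borane to a carbonyl group, 97 steps: -15.3 kcal/mol, 38%; a Chugaev elimination, 42 steps: +2.6 kcal/mol, 45%. Within 2 points of the median of this step's class: there lie eight of ten or more of its steps, and so much a next step of the class has to allow for.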